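The bonds to break in `Fc1c(F)c(F)c([C@H:10]2[CH:6]=[CH:11][CH2:5][CH:4]=[CH:3]2)c(F)c1F>>Fc1c(F)c(F)c(-[c:10]2[cH:6][cH:11][cH:5][cH:4][cH:3]2)c(F)c1F.[H][H]` are H10-C10 and C5-H5, and the bond to make is H10-H5. Start with the left-hand structure, `Fc1c(F)c(F)c([CH:10]2[CH:6]=[CH:11][CH2:5][CH:4]=[CH:3]2)c(F)c1F`. It is a six-membered ring with two double bonds, C6-C11 and C4-C3, and two saturated carbons, C10 and C5. C10 carries a pentafluorophenyl group and one hydrogen, H10. C5 carries two hydrogens, and H5 is the one that leaves; the other stays on C5 and ends up as a ring hydrogen of the product. C10 and C5 stand opposite each other in the ring: C6 and C11 link them on one side, C3 and C4 on the other. C10 is bonded to C6 and C3, one end of each double bond, and C5 is bonded to C11 and C4, the other end of each. The left side holds one molecule and no reagent, so the whole change is that molecule giving off a hydrogen molecule.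

On the right stand `Fc1c(F)c(F)c(-[c:10]2[cH:6][cH:11][cH:5][cH:4][cH:3]2)c(F)c1F` and `[H][H]`. In the product all six ring bonds belong to one benzene ring. C10-C6, C10-C3, C11-C5 and C5-C4, drawn single on the left, gain double-bond character, and C6-C11 and C4-C3, drawn double on the left, give up double-bond character. The ring stays closed, and the only bonds made or broken outright are the three to hydrogen. How high is the barrier for this step?

Each number in a solvent rests on single points at the gas-phase geometries, in electronic energy at B3LYP-D3(BJ)/def2-SVP, and is set against the gas phase; the barrier is counted from the minimum at the reactant end of the path; up to 0.5 kcal/mol counts as about the same. The calculation gives this step a barrier of 46.3 kcal/mol in the gas phase. C10 keeps its pentafluorophenyl group from left to right. In the conductor-like model acetonitrile lowers the barrier by 0.4 kcal/mol and toluene lowers it by 0.2 kcal/mol: both count as about the same as in the gas phase. In SMD acetonitrile lowers the barrier by 0.1 kcal/mol and toluene raises it by 0.1 kcal/mol: both count as about the same as in the gas phase. For each solvent the two continuum models, the conductor-like one and SMD, give barriers within 0.5 kcal/mol of each other. The five fluorines stay on their ring from left to right. The charges are IAO charges. The named atoms are the ring carbons C10, C6, C11, C5, C4 and C3 and the hydrogens H10 and H5: at them H10-C10 and C5-H5 break, H10-H5 forms, C10-C6, C10-C3, C11-C5 and C5-C4 gain double-bond character, and C6-C11 and C4-C3 give up double-bond character. The named atoms bear 0.35 e less charge, whatever its sign, at the transition state than at the reactant end of the path. Take 100 steps computed alike whose named atoms bear over 0.10 e less charge, signs aside, at the transition state: acetonitrile in the conductor-like model lowers the barrier in 31 of them, leaves it about the same in 36 and raises it in 33; this step is among the 36 with about the same barrier; in SMD acetonitrile leaves this step's barrier about the same.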